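What happens in `[H]/N=C\[N@H+:6]([O-:7])[CH3:8]>>[H]/N=C\[NH:6][O:7][CH3:8]`, how high is its barrier, and what margin should I keep for a further step of this sort?

C8-O7 has to be made and C8-N6 has to be broken. A carbon-oxygen bond forms and a carbon-nitrogen bond breaks: this step and the other members of its class, steps that start from one molecule, taken from a public data set and computed anew, share this pattern of bonds. For the class it counts which bonds change and which of them share an atom, nothing else in the molecule; no member has more than 10 non-hydrogen atoms.

Start with the reactant, which is a single molecule of five non-hydrogen atoms. N6 carries four groups: one hydrogen, the methyl carbon C8, the oxygen O7, and a carbon that bears one hydrogen of its own. That carbon has a double bond to a second nitrogen, a terminal one, which bears a hydrogen. N6 has a formal plus charge. O7 is bonded to N6 alone and has a formal minus charge. The molecule as a whole is neutral, with its two formal charges on neighbouring atoms.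

The reacting atoms make a chain of three, with N6 in the middle and C8 and O7 at its ends. C8 and O7 have no bond between them in the reactant, and C8 is the atom shared by the two bonds that change.

The product, `[H]/N=C\[NH:6][O:7][CH3:8]`, has a methoxy group on nitrogen: O7 now bears two bonds, one to N6 and the new one to C8. N6 now bears three groups, and neither N6 nor O7 has a formal charge.

In this class one molecule passes through the saddle point; level, geometries and harmonic frequencies: B3LYP-D3(BJ)/def2-SVP; an ideal gas, 298.15 K, 1 atm; barriers count from the minimum at the reactant end of the path. A free energy of activation holds more than the electronic barrier: the changes in zero-point energy and thermal enthalpy, and the entropy change times minus the temperature. For this step the calculation gives 54.8 kcal/mol in electronic energy and 52.2 kcal/mol in free energy: its correction is -2.6 kcal/mol. A lone molecule gives up neither its translation nor much of its rotation on the way up, so the entropy term stays small: -0.5 kcal/mol. Four in five of 137 counted steps of the class show a correction from -3.4 kcal/mol to -0.6 kcal/mol, median -2.3 kcal/mol; this step's correction lies inside that range. An estimate for a further step of the class: its electronic barrier with 2.3 kcal/mol taken off, give or take 1.7 kcal/mol; at least four counted steps in five bear that out. Checked on this step itself: 52.5 kcal/mol from the rule, 52.2 kcal/mol from the calculation, a distance of 0.3 kcal/mol, inside the margin.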